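I begin with the ring of reacting atoms at the saddle point, six of them, in `CO[C:4]([CH:1]=[CH2:5])=[CH2:3].COC(=O)[C:2](F)=[CH2:9]>>COC(=O)[C@@:2]1(F)[CH2:3][C:4](OC)=[CH:1][CH2:5][CH2:9]1`. I read round that ring: C3, C4, C1, C5, C9, C2. On the left I see two molecules. One has a methoxy group on C4. There C4 is double-bonded to C3 and single-bonded to C1, and C1 is double-bonded to C5. The other carries fluorine and the ester group on C2, and C2 is double-bonded to C9. On the right stands one molecule with a six-membered ring. Two bonds form: C5-C9 and C3-C2. C1-C4 rises to a double bond. C5-C1 drops to a single bond. C4-C3 drops to a single bond. C9-C2 drops to a single bond. As drawn, from left to right, this step is a Diels-Alder reaction. The transition state is exo, and in it the ester carbonyl group is s-cis to the reacting C9-C2 double bond.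

I fix the geometry now. The saddle point and the minima on both sides were optimised at B3LYP-D3(BJ)/def2-SVP in the gas phase. Every other level here is a single point on those structures. How high is the barrier at each level? How far does each level stand from the geometry's own? I leave both open until I have the figures.

Before any height, I fix my terms: unless the sentence names something else, read every energy as electronic energy at B3LYP-D3(BJ)/def2-SVP in the gas phase and every barrier as measured from the separated molecules. The starting figure is a barrier of 13.0 kcal/mol at B3LYP-D3(BJ)/def2-SVP in the gas phase, in electronic energy, above the separated molecules. I take the other levels in order of their names, one functional after another, one basis set after another. The list opens with a barrier of 22.0 kcal/mol at B3LYP/6-31G(d)//B3LYP-D3(BJ)/def2-SVP in the gas phase, in electronic energy, above the separated molecules. Next stands a barrier of 17.2 kcal/mol at B3LYP-D3(BJ)/def2-TZVP//B3LYP-D3(BJ)/def2-SVP in the gas phase, in electronic energy, above the separated molecules. The following name brings a barrier of 17.7 kcal/mol at M06-2X/6-311+G(d,p)//B3LYP-D3(BJ)/def2-SVP in the gas phase, in electronic energy, above the separated molecules. The last name appears twice, with two basis sets. With the one I find a barrier of 11.3 kcal/mol at PBE0-D3(BJ)/def2-SVP//B3LYP-D3(BJ)/def2-SVP in the gas phase, in electronic energy, above the separated molecules. With the other I find a barrier of 14.2 kcal/mol at PBE0-D3(BJ)/def2-TZVP//B3LYP-D3(BJ)/def2-SVP in the gas phase, in electronic energy, above the separated molecules.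

Now the reaction energies, from the two molecules on the left to `COC(=O)[C@]1(F)CCC=C(OC)C1`. The geometry's own level gives a reaction energy of -48.0 kcal/mol at B3LYP-D3(BJ)/def2-SVP in the gas phase, in electronic energy, between the separate, relaxed molecules of the two sides. The same order of levels opens with a reaction energy of -41.0 kcal/mol at B3LYP/6-31G(d)//B3LYP-D3(BJ)/def2-SVP in the gas phase, in electronic energy, between the separate, relaxed molecules of the two sides. Next stands a reaction energy of -40.7 kcal/mol at B3LYP-D3(BJ)/def2-TZVP//B3LYP-D3(BJ)/def2-SVP in the gas phase, in electronic energy, between the separate, relaxed molecules of the two sides. The following name brings a reaction energy of -49.6 kcal/mol at M06-2X/6-311+G(d,p)//B3LYP-D3(BJ)/def2-SVP in the gas phase, in electronic energy, between the separate, relaxed molecules of the two sides. Its neighbour on my list has a reaction energy of -57.8 kcal/mol at PBE0-D3(BJ)/def2-SVP//B3LYP-D3(BJ)/def2-SVP in the gas phase, in electronic energy, between the separate, relaxed molecules of the two sides. The list closes with a reaction energy of -51.9 kcal/mol at PBE0-D3(BJ)/def2-TZVP//B3LYP-D3(BJ)/def2-SVP in the gas phase, in electronic energy, between the separate, relaxed molecules of the two sides.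

Back to the barrier, and to my second question. I hold each level against the geometry's own, in the same order. For the entry that opened my list, in electronic energy in the gas phase, the change from B3LYP-D3(BJ)/def2-SVP to B3LYP/6-31G(d)//B3LYP-D3(BJ)/def2-SVP raises the barrier, counted from the separated molecules, by 9.0 kcal/mol. I take the next entry: in electronic energy in the gas phase, the change from B3LYP-D3(BJ)/def2-SVP to B3LYP-D3(BJ)/def2-TZVP//B3LYP-D3(BJ)/def2-SVP raises the barrier, counted from the separated molecules, by 4.2 kcal/mol. With the following name, in electronic energy in the gas phase, the change from B3LYP-D3(BJ)/def2-SVP to M06-2X/6-311+G(d,p)//B3LYP-D3(BJ)/def2-SVP raises the barrier, counted from the separated molecules, by 4.7 kcal/mol. Now the name with two basis sets: in electronic energy in the gas phase, the change from B3LYP-D3(BJ)/def2-SVP to PBE0-D3(BJ)/def2-SVP//B3LYP-D3(BJ)/def2-SVP lowers the barrier, counted from the separated molecules, by 1.7 kcal/mol. And with its other basis set, in electronic energy in the gas phase, the change from B3LYP-D3(BJ)/def2-SVP to PBE0-D3(BJ)/def2-TZVP//B3LYP-D3(BJ)/def2-SVP raises the barrier, counted from the separated molecules, by 1.2 kcal/mol.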